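The question is how high the barrier of this step stands at each of four levels of theory, and how far the numbers differ from level to level for this one saddle point.

The structures as drawn are `C=[CH:3][C:5](=C)N.C[CH:7]([OH:2])[NH2:9]>>C[CH:7]=[O:2].C=[CH2:3].C=[C:5](N)[NH2:9]`. In `C=[CH:3][C:5](=C)N`, C5 carries an amino group and a methylene end, and its neighbour C3 is the inner carbon of a vinyl group. In `C[CH:7]([NH2:9])[OH:2]`, C7 carries a methyl group, an amino group through N9, and a hydroxyl group made of O2 and H2. On the product side stand `C[CH:7]=[O:2]`, `C=[CH2:3]` and `C=[C:5](N)[NH2:9]`. Comparing the two sides, two bonds form: H2-C3 and N9-C5. Three bonds break: O2-H2, C7-N9 and C5-C3. C7-O2 rises to a double bond.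

The saddle point and the minima on both sides were optimised at B3LYP-D3(BJ)/def2-SVP, and at the saddle point the reacting atoms form a ring of six atoms. Every other level is a single point on those geometries. What does the dispersion term do to the barrier? What does going to M06-2X/def2-TZVP do, and what does going to ωB97M-V/def2-TZVP do?

Unless something else is named, an energy here is an electronic energy at B3LYP-D3(BJ)/def2-SVP in the gas phase, and a barrier is counted from the separated molecules. The dispersion term is the place to start: at B3LYP-D3(BJ)/def2-SVP, in electronic energy, the D3(BJ) dispersion term lowers the barrier, counted from the separated molecules, by 8.0 kcal/mol. The next single point takes the same structures: set against B3LYP-D3(BJ)/def2-SVP, M06-2X/def2-TZVP//B3LYP-D3(BJ)/def2-SVP raises the barrier, counted from the separated molecules, by 6.2 kcal/mol, both in electronic energy in the gas phase. The remaining single point takes them too: set against B3LYP-D3(BJ)/def2-SVP, ωB97M-V/def2-TZVP//B3LYP-D3(BJ)/def2-SVP raises the barrier, counted from the separated molecules, by 6.4 kcal/mol, both in electronic energy in the gas phase.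

Now the barriers themselves, beginning at the level of the geometries. In the calculation, on the geometries optimised at B3LYP-D3(BJ)/def2-SVP, the saddle point's and those of the minima on both sides, the barrier in electronic energy above the separated molecules in the gas phase comes to 74.3 kcal/mol at B3LYP-D3(BJ)/def2-SVP, 82.2 kcal/mol at B3LYP/def2-SVP, 80.5 kcal/mol at M06-2X/def2-TZVP and 80.7 kcal/mol at ωB97M-V/def2-TZVP.

There remains the energy between the two sides of the step, where two molecules enter and three leave. The step carries a 16.8 kcal/mol reaction energy in electronic energy between the separate, relaxed molecules of the two sides at B3LYP-D3(BJ)/def2-SVP in the gas phase. One single point gives a 13.0 kcal/mol reaction energy in electronic energy between the separate, relaxed molecules of the two sides at B3LYP/def2-SVP//B3LYP-D3(BJ)/def2-SVP in the gas phase. The other two single points give a 17.9 kcal/mol reaction energy in electronic energy between the separate, relaxed molecules of the two sides at M06-2X/def2-TZVP//B3LYP-D3(BJ)/def2-SVP in the gas phase and a 15.9 kcal/mol reaction energy in electronic energy between the separate, relaxed molecules of the two sides at ωB97M-V/def2-TZVP//B3LYP-D3(BJ)/def2-SVP in the gas phase.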